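A: What does the barrier of this step come to in two kinds of calculation, and what do I allow for on a next step of its class?

B: Start with the groups on the reacting atoms, as drawn in `COC(=O)[C:8]#[N+:7][S-:4].c1coc([C:9]#[N:2])n1>>COC(=O)[c:8]1[n:7][s:4][c:9](-c2ncco2)[n:2]1`. On the left, C8 carries a methyl ester group and is triply bonded to N7, which bears a positive formal charge. N7 is bonded to S4, which bears a negative formal charge and has no other neighbour. The partner is an oxazole ring with a cyano group on the ring carbon between its oxygen and nitrogen; C9 is the cyano carbon, attached to that ring carbon and triply bonded to N2. The step drawn here, read from left to right, is a 1,3-dipolar cycloaddition of a nitrile sulfide to a cyano group. The ends of the first molecule meet the two atoms of the cyano group: C8-N2 forms, and S4-C9 forms. C8-N7 and N2-C9, triple in the reactants, are drawn as ring bonds in the product. The product has a new five-membered ring of one sulfur, two nitrogen and two carbon atoms. In it, C8 bears the ester group and C9 bears the oxazole ring, and N7 and S4 carry no formal charge. Gas phase, electronic energies, barriers from the separated molecules; the geometries come from B3LYP-D3(BJ)/def2-SVP. 3.2 kcal/mol at B3LYP-D3(BJ)/def2-SVP, 5.5 kcal/mol at B3LYP-D3(BJ)/def2-TZVP: this step's barrier moves by +2.3 kcal/mol between the two. In its class the 38 steps computed alike have a median move of +3.0 kcal/mol; between +2.2 kcal/mol and +3.5 kcal/mol fall eight of ten moves: this step lies inside that span. For a next step computed alike expect the barrier at B3LYP-D3(BJ)/def2-TZVP within 0.8 kcal/mol of its barrier at B3LYP-D3(BJ)/def2-SVP plus the class's median: no fewer than eight of ten counted steps lay within the allowance. With no median added, this step's two barriers, 3.2 kcal/mol and 5.5 kcal/mol, are 2.3 kcal/mol apart; counting the median in, the sum is 6.2 kcal/mol, the distance 0.7 kcal/mol: within the allowance. The 38 steps counted do not include this step.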